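How high is the barrier for this step, and how far along is its transition state?

On seeing `FC(F)(F)[C:6]#[C:7]C(F)(F)F.C[BH:2]C>>C[B:2](C)/[C:6](C(F)(F)F)=[CH:7]/C(F)(F)F`, the forecaster thought that boron would bond to C6 while its hydrogen moved to C7 in one motion. The step drawn here, read from left to right, is a hydroboration of an alkyne by a free monomeric borane, boron and hydrogen adding to one side over four centres. Partner A is `FC(F)(F)[C:6]#[C:7]C(F)(F)F`, which bears C6 and C7, and partner B is `C[BH:2]C`, which bears B2 and H2.

Let us follow that reasoning patiently, starting with the barrier. The forecaster reasoned that the two trifluoromethyl groups would pull electron density out of the triple bond. It expected this to weaken the first contact between the empty boron orbital and the pi system. The same pull should also make the alkyne a better acceptor for the migrating hydrogen. The forecaster judged that the lost contact would outweigh this help. The methyl groups should make boron a slightly poorer Lewis acid and nudge the barrier up a little more.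

Next comes the geometry. The forecaster reasoned that a weak pi bond and a boron-hydrogen bond would be exchanged for stronger bonds. That release of energy should place the transition state on the early side of halfway. Boron leading and hydrogen following would push the hydrogen transfer toward the middle. The forecaster expected B2-H2 to be stretched moderately and C7-H2 to be still long. It concluded that the transition state would be central.

Now we can go through the calculation, one item at a time. To fix the terms first, barriers are counted from the separated molecules; unless something else is named they are given in electronic energy, in the gas phase, at ωB97M-V/def2-TZVP//B3LYP-D3(BJ)/def2-SVP. The calculation arrives at a barrier of 4.1 kcal/mol in electronic energy above the separated molecules at ωB97M-V/def2-TZVP//B3LYP-D3(BJ)/def2-SVP in the gas phase. The blind forecast of 12.0 kcal/mol for the barrier in electronic energy above the separated molecules at ωB97M-V/def2-TZVP//B3LYP-D3(BJ)/def2-SVP in the gas phase lies 7.9 kcal/mol over the calculated value.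

The barrier can also be viewed from the side of the two partners. The electronic distortion energy of partner A at B3LYP-D3(BJ)/def2-SVP in the gas phase, 4.1 kcal/mol, is smaller than that of partner B, 9.8 kcal/mol. Against those costs stands an electronic interaction energy of -12.1 kcal/mol between the two distorted partners at the transition state at B3LYP-D3(BJ)/def2-SVP in the gas phase. For the whole step, the calculation has a reaction energy of -61.2 kcal/mol in electronic energy between the separate, relaxed molecules of the two sides at ωB97M-V/def2-TZVP//B3LYP-D3(BJ)/def2-SVP in the gas phase.

Let us turn to the lengths, beginning with the contact between boron and carbon. The optimised structure has C6-B2 at 2.03 Å at the transition state, and the path closes with C6-B2 at 1.58 Å at the product end of the path.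

Now the bond that carries the hydrogen to carbon. Here the calculation has C7-H2 at 1.99 Å at the transition state, and the path closes with C7-H2 at 1.09 Å at the product end of the path. The blind forecast of 1.55 Å for C7-H2 at the transition state is 0.44 Å shorter than the calculated value.

The bond that breaks needs the same treatment. The path opens with B2-H2 at 1.21 Å at the reactant end of the path, and the optimised structure has B2-H2 at 1.23 Å at the transition state. The forecast of 1.34 Å for B2-H2 is 0.11 Å longer than the calculated value.

That leaves your second question, how far along the transition state stands. One definition comes first: by bond order is meant the Wiberg bond order in the IAO basis, by charge the IAO charge, at B3LYP-D3(BJ)/def2-SVP. C6-B2 stands at 34% of its change in bond order at the transition state, and C7-H2 stands at 7% of its change in bond order. B2-H2 stands at 15% of its change in bond order. The three forming and breaking bonds have made 19% of their change in bond order on average. The blind forecast that the transition state would be central does not hold: this is an early transition state.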